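The bonds to be made, and those whose order has to change, are read from the reaction `C(CC[CH:2]=[CH2:5])C/[CH:3]=[CH:4]/[CH:9]=[CH2:6]>>C1CC[C@@H:2]2[C@H:3](C1)[CH:4]=[CH:9][CH2:6][CH2:5]2`. As drawn, from left to right, this step is an intramolecular Diels-Alder reaction.

The reactant `[CH2:6]=[CH:9]/[CH:4]=[CH:3]/CCCC[CH:2]=[CH2:5]` is a single open chain of ten carbon atoms with three carbon-carbon double bonds. Two of these, C4-C3 and C6-C9, are conjugated through the single bond C9-C4 and make up the diene; the C4-C3 double bond is drawn trans, with C9 and the tether on opposite sides. The third double bond, C5-C2, stands at the other end of the chain. Four methylene groups form the tether that links C3 to C2, and the chain carries no heteroatom and no substituent. C6 and C5 are methylene ends, each bearing two hydrogens. C3 and C2 each bear one hydrogen and the tether, and C4 and C9 each bear one hydrogen.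

Two bonds form in this step. The new bond C6-C5 joins the two methylene ends, and the new bond C3-C2 joins the two carbons that carry the tether. C9-C4 rises to a double bond, while C6-C9, C4-C3 and C5-C2 each drop to a single bond. No bond is lost outright.

The product `[CH:9]1=[CH:4][C@H:3]2CCCC[C@H:2]2[CH2:5][CH2:6]1` has two fused six-membered rings, and the new bond C3-C2 is the one they share. One ring contains the tether, and the other contains the remaining double bond, C9-C4. C2 and C3 are now stereocentres, each still bearing one hydrogen.

Gas phase, electronic energies, barriers from the reactant at its lowest located minimum; the geometries come from B3LYP-D3(BJ)/def2-SVP. This step's barrier reads 25.2 kcal/mol at M06-2X/def2-TZVP and 26.1 kcal/mol at ωB97M-V/def2-TZVP, a move by +0.9 kcal/mol. For that change the class's median is +0.2 kcal/mol over 329 steps computed alike; eight of ten lie between -0.2 kcal/mol and +0.7 kcal/mol; this step lies over the upper end of that span. A small median move, +0.2 kcal/mol: on a next step of this class computed alike allow for 0.5 kcal/mol around the barrier at M06-2X/def2-TZVP with the median added: so near the sum came to the barrier at ωB97M-V/def2-TZVP in eight of ten or more of these steps. For this step the sum did not come within the allowance: 25.4 kcal/mol, 0.7 kcal/mol from its barrier at ωB97M-V/def2-TZVP.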